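The forecaster saw the drawn structures, the bonds that change, the level, the medium and the question asked. Energies, lengths and bond orders from the calculation lay outside its view. The step is drawn as `C=CC[N:3]=[N+:8]=[N-:6].CS(=O)(=O)[C:5](C)=[CH2:9]>>C=CC[N:3]1[N:8]=[N:6][C@:5](C)(S(C)(=O)=O)[CH2:9]1`. The step drawn here, read from left to right, is a 1,3-dipolar cycloaddition of an azide to an alkene. Partner A is `C=CC[N:3]=[N+:8]=[N-:6]`, which bears N3, N6 and N8, and partner B is `[CH2:9]=[C:5](C)S(C)(=O)=O`, which bears C5 and C9.

The drawing can be read atom by atom. In partner A the three nitrogens form a chain. N3 carries a three-carbon chain that ends in a carbon-carbon double bond, and that chain stands on no list of changing bonds. N8 sits in the middle with a formal positive charge, and N6 sits at the end with a formal negative charge. In partner B, C5 and C9 are joined by the double bond. C5 carries a methyl group and a methylsulfonyl group, while C9 is a bare methylene end. Two bonds form: N3-C9 joins the substituted nitrogen to the methylene end, and N6-C5 joins the terminal nitrogen to the carbon with two substituents. A ring of five atoms closes, made of N3, N8, N6, C5 and C9. In the drawn product N3-N8 drops to a single bond, C9-C5 drops to a single bond, and N8 and N6 are joined by a double bond. C5 then carries four groups other than hydrogen: the methyl group, the methylsulfonyl group, N6 and C9.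

The forecaster reasoned that an alkyl azide would be a sluggish dipole. The methyl and sulfonyl groups sharing C5 should raise the barrier. The sulfonyl group should activate the alkene electronically, and the forecaster thought that this would offset only part of the cost. The forecaster judged that one figure for the free-energy barrier above the complex of the two partners would capture these effects. The forecaster reasoned that N3-C9 would be the more advanced bond at the open, unsubstituted C9. It expected N6-C5 to lag at the sulfonyl-bearing carbon and to be the longer of the two. A length for each forming bond was set on these grounds in the forecaster's view. The forecaster concluded that a central transition state would go with forming bonds still clearly longer than in the product and a modestly bent azide.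

The calculation locates a saddle point with a single imaginary frequency of 373i cm-1. Along the path the bonds change in one stage. The optimised structure has N3-C9 measuring 2.11 Å at the transition state; the forecast of 2.15 Å for N3-C9 proved 0.04 Å too long, which counts as a hit. The other forming bond appears as N6-C5 measuring 2.24 Å. The forecast of 2.35 Å for N6-C5 proved 0.11 Å too long, which counts as a hit. N3-C9 at the transition state, 2.11 Å, is shorter than N6-C5, 2.24 Å. At the far end of the path the ring has N3-C9 measuring 1.46 Å at the product end of the path, along with N6-C5 measuring 1.48 Å. The motion across the saddle point involves both new bonds: N3-C9 makes up 43% of the stretching of the two forming bonds in the imaginary mode, and N6-C5 makes up 57% of the stretching of the two forming bonds in the imaginary mode.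

The height of the step is the next question. For the energies in this account, energies are given in free energy (harmonic, 1 M) at ωB97M-V/def2-TZVP//B3LYP-D3(BJ)/def2-SVP in the gas phase and a barrier is counted from the complex of the two partners, unless something else is named. A first figure from the calculation is a 7.3 kcal/mol barrier in electronic energy above the separated molecules at B3LYP-D3(BJ)/def2-SVP in the gas phase. The calculation then arrives at a 24.7 kcal/mol barrier in free energy (harmonic, 1 M) above the complex of the two partners at ωB97M-V/def2-TZVP//B3LYP-D3(BJ)/def2-SVP in the gas phase, and the blind forecast of 25.0 kcal/mol for the barrier in free energy (harmonic, 1 M) above the complex of the two partners at ωB97M-V/def2-TZVP//B3LYP-D3(BJ)/def2-SVP in the gas phase proved 0.3 kcal/mol too high, which counts as a hit. The closed ring at the end of the path comes with a reaction energy that comes to -22.4 kcal/mol in free energy (harmonic, 1 M) between the minima at the two ends of the path at ωB97M-V/def2-TZVP//B3LYP-D3(BJ)/def2-SVP in the gas phase.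

What does the change of shape cost each partner at the saddle point? The electronic distortion energy of partner A at B3LYP-D3(BJ)/def2-SVP in the gas phase, 18.9 kcal/mol, is larger than that of partner B, 9.0 kcal/mol. Set against this stands an electronic interaction energy of -20.5 kcal/mol between the two distorted partners at the transition state at B3LYP-D3(BJ)/def2-SVP in the gas phase. The frontier orbitals of the two partners offer two pairings. The gap from the HOMO of partner B to the LUMO of partner A at B3LYP-D3(BJ)/def2-SVP, 6.9 eV, is larger than the gap from the HOMO of partner A to the LUMO of partner B at B3LYP-D3(BJ)/def2-SVP, 6.2 eV.

How far have the bonds changed at the saddle point? For this question, the charges are IAO charges and the bond orders are of Wiberg's kind, in the IAO basis, at B3LYP-D3(BJ)/def2-SVP. For the two forming bonds, the bond order of N3-C9 at the transition state, 0.35, and that of N6-C5, 0.30, are about the same. The bonds of the reacting framework carry a bond order of 1.46 for N3-N8 at the transition state, a bond order of 1.54 for C9-C5 and a bond order of 2.10 for N8-N6. N3-C9 has covered 35% of the way to its product bond order, and N6-C5 has covered 30% of the way to its product bond order. On average the two forming bonds stand at 33% of their change in bond order, with a synchronicity of 0.92 at the transition state. On the position along the path, the blind forecast that the transition state would be central does not hold: the transition state is early.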